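`COC(=O)c1ccc([S@:1]([CH2:9][CH3:3])=[O:7])cc1`

H3-O7, H3-C3 and C9-S1 are the bonds that have to be made and broken in this reaction: `COC(=O)c1ccc([S@:1]([CH2:9][CH3:3])=[O:7])cc1>>[CH2:3]=[CH2:9].COC(=O)c1ccc([S:1][OH:7])cc1`. As drawn, from left to right, this step is a sulfoxide syn elimination.

What is the starting molecule? It is a single one, `[CH3:3][CH2:9][S@:1](=[O:7])c1ccc(C(=O)OC)cc1`. Its six-membered benzene ring carries two groups, para to each other: a methyl ester and the sulfur atom S1. As drawn, S1 has three neighbours: a ring carbon, the oxygen O7 through a double bond, and an ethyl group through C9. S1 is also a stereocentre, drawn with one defined configuration.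

What sits at the reacting atoms? C9 is the methylene carbon joined to S1, and it bears two hydrogens. C3 is the methyl carbon of the ethyl group, joined to C9, and it bears three hydrogens, one of which is H3. O7 is bonded to S1 alone. The ester group has no labelled atom, and none of its bonds is among those that change.

Which changes does the drawing ask for? H3-C3 breaks and H3-O7 forms, and H3 passes from carbon to oxygen. C9-S1 breaks, which parts the two-carbon unit from sulfur. C3-C9, a single bond in the reactant, rises to a double bond.

What comes out? Two molecules do. One is ethene, `[CH2:3]=[CH2:9]`, with its new double bond between C3 and C9, each of these carbons now bearing two hydrogens. The other is the sulfenic acid `COC(=O)c1ccc([S:1][OH:7])cc1`, in which O7 now bears the former H3 and S1 now has two neighbours, the ring carbon and O7, each through a single bond.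

Both barriers are electronic energies in the gas phase, counted from the reactant at its lowest located minimum, on geometries from B3LYP-D3(BJ)/def2-SVP. From B3LYP/def2-SVP to B3LYP-D3(BJ)/def2-SVP this step's barrier goes from 22.8 kcal/mol to 23.2 kcal/mol: by +0.4 kcal/mol. That move has a median of +0.7 kcal/mol in its class (48 steps computed alike) and runs from -0.3 kcal/mol to +1.4 kcal/mol in eight of ten: this step lies inside that span. A next step of this class computed alike: its barrier at B3LYP/def2-SVP plus the class's median, give or take 1.0 kcal/mol, is what to expect at B3LYP-D3(BJ)/def2-SVP: it held in eight of ten or more of these steps. For this step too the sum came within the allowance: 23.5 kcal/mol, 0.3 kcal/mol from its barrier at B3LYP-D3(BJ)/def2-SVP; taken as it is, the barrier at B3LYP/def2-SVP misses that at B3LYP-D3(BJ)/def2-SVP by 0.4 kcal/mol; this step is one of the 48 steps counted. On the same geometries the more reliable ωB97M-V/def2-TZVP gives this step a barrier of 35.4 kcal/mol.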